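`C[C:2]1=[CH:8][S:4][C@H:5]1c1cccnc1`

Start with what the drawing fixes. The reactant is a four-membered ring that holds one sulfur atom and one carbon-carbon double bond. A methyl group sits on C2, one end of that double bond, and C8 at the other end carries only a hydrogen. S4 bears no group and joins C8 to C5. C5 carries a hydrogen and a pyridyl ring, and it is also bonded to C2.

The step as drawn is `C[C:2]1=[CH:8][S:4][C@H:5]1c1cccnc1>>C/[C:2]([CH:8]=[S:4])=[CH:5]\c1cccnc1`. The step drawn here, read from left to right, is a four-electron ring opening of a 2H-thiete.

Comparing the two sides tells which bonds must change. On the right the ring is gone. S4 now ends an open chain, doubly bonded to C8, and C5 is doubly bonded to C2. So S4-C5 breaks. S4-C8 rises to a double bond, C2-C5 rises to a double bond, and C8-C2 drops to a single bond. The methyl group stays on C2 and the pyridyl ring stays on C5.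

What has to be known beyond this? Three things: how many stages the change takes, how high the path climbs, and where along the path the transition state stands. The drawing answers none of these.

The forecaster reasoned that no further bond would be made or broken, so it expected one concerted motion through a single transition state. The forecaster argued that the pyridyl ring should delocalize the partial radical or carbanion-like character developing at C5, so it expected that ring to ease the opening. The weak and easily stretched bonds of sulfur should ease the opening further. The forecaster inferred a barrier from these two arguments. The forecaster pictured the breaking bond partly stretched and the ring partly twisted at the transition state, so it expected that point near the middle of the path.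

The structures alone stop here; what comes next has to come from the calculation. Any answer needs its terms first. For the energies, barriers are counted from the minimum at the reactant end of the path; unless something else is named they are given in electronic energy, in the gas phase, at B3LYP-D3(BJ)/def2-SVP. For the bonds, by bond order is meant the Wiberg bond order in the IAO basis, by charge the IAO charge.

Where on the way does the saddle point stand? The transition state lies at 56% of the stretch of the path in which the bonds change. The thing to look at on that spot is the bond that has to go: at 56% of the stretch of the path in which the bonds change the electronic energy at B3LYP-D3(BJ)/def2-SVP in the gas phase is 18.6 kcal/mol above the minimum at the reactant end of the path, with S4-C5 at 2.49 Å (bond order 0.53). How does that one bond stand on the same scale? S4-C5 is half changed at 55% of the stretch of the path in which the bonds change. And the saddle point as a whole, measured against all the bond changes? The blind forecast that the transition state would be central holds: judged by how far the bond changes have come, the transition state is central.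

How high is that crest, and what does a second level say? The calculation gives a barrier of 18.6 kcal/mol in electronic energy above the minimum at the reactant end of the path at B3LYP-D3(BJ)/def2-SVP in the gas phase. Beside it stands a barrier of 25.8 kcal/mol in electronic energy above the minimum at the reactant end of the path at ωB97M-V/def2-TZVP//B3LYP-D3(BJ)/def2-SVP in the gas phase. The blind forecast of 27.0 kcal/mol for the barrier in electronic energy above the minimum at the reactant end of the path at B3LYP-D3(BJ)/def2-SVP in the gas phase was 8.4 kcal/mol too high.

Is there any resting place on the way across? The blind forecast that the path would run in one stage holds: the path has a single stage.

What remains of the breaking bond on the other side of the crest? The next place to look is the same bond again: at 96% of the stretch of the path in which the bonds change the electronic energy at B3LYP-D3(BJ)/def2-SVP in the gas phase is 10.1 kcal/mol above the minimum at the reactant end of the path, with S4-C5 at 2.79 Å (bond order 0.18). At 96% of that stretch the path is not yet at its end: the energy there lies 17.5 kcal/mol above the minimum at the product end of the path. The calculation finds a -7.4 kcal/mol reaction energy in electronic energy between the minima at the two ends of the path at B3LYP-D3(BJ)/def2-SVP in the gas phase. B3LYP-D3(BJ)/def2-SVP puts this step's reaction energy too low: on the same geometries ωB97M-V/def2-TZVP gives -0.1 kcal/mol.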